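Begin with the ring of atoms in which the bonds change, and ask what the drawing alone can tell about it: `[CH:9]#[N+:7][O-:8].[CH2:1]=[O:6]>>[CH:9]1=[N:7][O:8][CH2:1][O:6]1`. Five atoms stand in that ring: C9, N7 and O8 from one reactant, C1 and O6 from the other. Two bonds form, C9-O6 and O8-C1, and these two close the ring. O6-C1 drops to a single bond. C9-N7, drawn triple in the open molecule, is drawn double in the ring. All of this can be read off the structures, and it is the same in each of the four members.

What, then, differs from member to member? The group on C9, and nothing else. The other reactant, `[CH2:1]=[O:6]`, stays the same throughout. The three-atom unit is `[CH:9]#[N+:7][O-:8]` in the hydrogen member, `[O-:8][N+:7]#[C:9]Cl` in the chloro member, `[O-:8][N+:7]#[C:9]Br` in the bromo member and `C[C:9]#[N+:7][O-:8]` in the methyl member. Where does the group sit relative to the reacting atoms? It is bonded directly to C9, outside the ring, on the very atom that takes up the new bond to O6. As drawn, the members fall into three kinds by the atom attached to C9: a halogen in the chloro and bromo members, a carbon in the methyl member, a hydrogen in the hydrogen member. All four share a ring of five atoms at the transition state, with O6 bonding to C9 and O8 bonding to C1.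

Two questions stay open. How high is the barrier in each member, and what else changes from member to member along with it? A drawing answers neither. What has to be known before any number is how the climb is counted: the level is ωB97M-V/def2-TZVP//B3LYP-D3(BJ)/def2-SVP in the gas phase and the energies are given in electronic energy, unless something else is named; a barrier is counted from the separated molecules.

Does a change at C9 alter the barrier at all? In the calculation, the barrier in electronic energy above the separated molecules at ωB97M-V/def2-TZVP//B3LYP-D3(BJ)/def2-SVP in the gas phase for the chloro member, 7.7 kcal/mol, is lower than that for the hydrogen member, 13.2 kcal/mol. Turning to the bromo and methyl members, the barrier in electronic energy above the separated molecules at ωB97M-V/def2-TZVP//B3LYP-D3(BJ)/def2-SVP in the gas phase for the bromo member, 9.4 kcal/mol, and that for the methyl member, 8.6 kcal/mol, are about the same. How wide is the whole span? The four members cover a range of 5.5 kcal/mol between the lowest and the highest value of the barrier in electronic energy above the separated molecules at ωB97M-V/def2-TZVP//B3LYP-D3(BJ)/def2-SVP in the gas phase in the series. A careful reader asks next whether that span belongs to one method alone. Beside it stands a range of 5.7 kcal/mol between the lowest and the highest value of the barrier in electronic energy above the separated molecules at B3LYP-D3(BJ)/def2-SVP in the gas phase in the series.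

Four barriers can be set against almost anything, and a sceptic takes one quantity at a time. The reaction energy is the obvious place to start, and it needs the other end of the reaction in view. The products are `[CH:9]1=[N:7][O:8][CH2:1][O:6]1`, `Cl[C:9]1=[N:7][O:8][CH2:1][O:6]1`, `Br[C:9]1=[N:7][O:8][CH2:1][O:6]1` and `C[C:9]1=[N:7][O:8][CH2:1][O:6]1`, each a ring of five atoms with the group still on C9. How much energy does each ring closure give? The calculation places the members, in rising order of the reaction energy in electronic energy between the separate, relaxed molecules of the two sides at ωB97M-V/def2-TZVP//B3LYP-D3(BJ)/def2-SVP in the gas phase: the chloro member, -50.9 kcal/mol; the bromo member, -47.5 kcal/mol; the methyl member, -44.1 kcal/mol; the hydrogen member, -41.9 kcal/mol.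

Does the reaction energy go along with the barrier here?

Among the four members, in every pair that differs in both, the lower barrier in electronic energy above the separated molecules at ωB97M-V/def2-TZVP//B3LYP-D3(BJ)/def2-SVP in the gas phase goes with the lower reaction energy between the separate, relaxed molecules of the two sides.

The next quantity needs its definition: by bond order is meant the Wiberg bond order in the IAO basis, by charge the IAO charge, at B3LYP-D3(BJ)/def2-SVP. C9 carries the varied group and is also a reacting atom. What charge does it bear at the transition state in each member? In the optimised structures, in rising order of the charge on C9 at the transition state: the bromo member, 0.00 e, and the hydrogen member, 0.00 e, about the same; the chloro member, 0.06 e; the methyl member, 0.18 e.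

Does the charge on C9 at the transition state go along with the barrier here?

Among the four members, in every pair that differs in both, the lower barrier in electronic energy above the separated molecules at ωB97M-V/def2-TZVP//B3LYP-D3(BJ)/def2-SVP in the gas phase goes with the more positive charge on C9 at the transition state; in one further pair the barrier differs though that charge does not.

The two new bonds of the ring come next. Where on the path does the transition state stand? The calculation answers for the whole series: the transition state is early in all four members. And how evenly do the two new bonds come in? That has to be asked member by member, with the two bonds read as a pair each time. For the hydrogen member, C9-O6 has covered 30% of the way to its product bond order at the transition state of the hydrogen member, and O8-C1 has covered 32% of the way to its product bond order. Read as a pair, O8-C1 and C9-O6 are about equally far along at the transition state of the hydrogen member. The chloro member brings its own pair of values: C9-O6 has covered 25% of the way to its product bond order at the transition state of the chloro member, and O8-C1 has covered 30% of the way to its product bond order. For that pair, at the transition state of the chloro member, O8-C1 and C9-O6 are about equally far along. Two members remain to be read. In the bromo member, C9-O6 has covered 27% of the way to its product bond order at the transition state of the bromo member, and O8-C1 has covered 32% of the way to its product bond order. In the methyl member, C9-O6 has covered 27% of the way to its product bond order at the transition state of the methyl member, and O8-C1 has covered 34% of the way to its product bond order.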